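Notes on this one. The forecaster had the structures, the bonds that change, the level and the medium, and it had no number from the calculation.

The step as drawn: `[cH:1]1[c:2](ccc([c:7]1[O:4][CH2:10][CH:3]=[CH2:9])-c1ocnc1)NC(=O)C(NC(C)(C)C)=O>>n1coc(c1)C1=CC=[C:2](NC(=O)C(NC(C)(C)C)=O)[C@@H:1]([C:7]1=[O:4])[CH2:9][CH:3]=[CH2:10]`

The drawing shows the Claisen rearrangement of an allyl aryl ether.

Reading the drawing: the ring carbon C7 bears O4, and O4 bears the allyl chain through C10, with C3 in the middle and C9 at the far alkene end. C1 is a ring carbon carrying hydrogen, bonded to C7 on one side and to C2 on the other. C2 bears the amide nitrogen. C9-C1 forms and C10-O4 breaks. O4-C7 becomes double, C3-C10 turns into a double bond and C9-C3 drops to a single bond. In the product, C1 carries hydrogen and the allyl group, and O4 is a carbonyl oxygen on C7.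

The forecaster reasoned that the product gives up the ring's aromatic stabilisation and gains only a carbonyl group. It expected that cost to raise the barrier. The forecaster thought the amide nitrogen should make C1 slightly more nucleophilic and lower the barrier a little. The oxazole ring was expected to help slightly too. Overall it expected a barrier close to that of the parent allyl aryl ether, and slightly under it. The forecaster pictured a somewhat dissociative transition state with the breaking bond well stretched and the forming bond long. It reasoned that the ring should resist losing its aromatic character. It concluded that the forming C9-C1 bond should stay longer than the breaking C10-O4 bond.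

Now the calculation. The origin of the coordinates and energies is OrbMol v2 (a neural network potential). For all the energies here, gas-phase electronic energy is meant, measured from the starting minimum, save where noted.

The step has a reaction energy of 7.4 kcal/mol, between the two end minima. For the climb, the reactant faces a barrier of 36.1 kcal/mol. The blind forecast of 35.0 kcal/mol for the barrier lies 1.1 kcal/mol under the calculated value. The path was followed from a single starting conformer.

On to the bonds. The bond orders are Wiberg's, from GFN2-xTB. Inside the ring the computation returns a C7-C1 bond order of 1.21 in the transition structure and a C1-C2 bond order of 1.21. The carbonyl side shows an O4-C7 bond order of 1.43. The allyl chain shows a C3-C10 bond order of 1.47 and a C9-C3 bond order of 1.46. The two bonds drawn as forming and breaking show a C9-C1 bond order of 0.36 and a C10-O4 bond order of 0.34.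

Lengths, the forming bond to begin with: the optimised structures have a C9-C1 length of 2.15 Å at the saddle and C9-C1 at 1.56 Å at the path's end. The blind forecast of 2.35 Å for C9-C1 at the saddle point is 0.20 Å longer than the calculated value.

For the breaking bond, the computed geometries show C10-O4 measuring 1.44 Å in the path's first minimum and C10-O4 at 2.04 Å in the transition structure. The forecast of 2.25 Å for C10-O4 is 0.21 Å longer than the calculated value. The potential was trained to match ωB97M-V in def2-TZVPD. To agree with DFT on similar steps, the energy of the saddle point was lowered by three tenths of a kcal/mol.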